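A forecaster was handed the drawn structures of one step and the list of bonds that change, and it received no number of the calculation. The step as drawn is `[c:3]12[C@@H](N(CCC)CC[c:10]1[cH:8][c:1](c(c2)NC)[O:5][CH2:6][CH:4]=[CH2:7])c1cc(ccc1)OC>>C(C)CN1[C@H]([C:3]2C=C(NC)[C:1](=[O:5])[C@@H:8]([CH2:7][CH:4]=[CH2:6])[C:10]=2CC1)c1cc(ccc1)OC`. This is the Claisen rearrangement of an allyl aryl ether.

In the reactant, O5 links the ring carbon C1 to an allyl chain of C6, C4 and C7, with C6 bonded to O5 and C7 as the terminal methylene. C8 is a ring carbon bearing hydrogen, bonded to C1 and C10. The methylamino group stands on the other ring neighbour of C1. C10 and C3 are the two carbons shared with the nitrogen-bearing ring, which has a propyl group on nitrogen and a methoxyphenyl group on the carbon next to C3. Across the drawn structures, C7-C8 forms and C6-O5 breaks. Within the chain, C4-C6 becomes a double bond and C7-C4 falls to a single bond. In the ring, O5-C1 and C10-C3 each rise to a double bond, while C1-C8 and C8-C10 drop to single bonds. The product has a ketone at C1, and C8 bears hydrogen and the allyl group.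

The forecaster reasoned that the barrier must pay for partly giving up the benzene ring. It judged that the substituents should change the barrier only slightly. The forecaster reasoned that the methylamino group could not strongly stabilise charge at C8 because it stands meta to that carbon. It thought the groups on the nitrogen-bearing ring too remote from the reacting atoms to matter. The forecaster concluded that the barrier should sit close to that of the parent allyl aryl ether. For the transition state, the forecaster reasoned that the ring would resist carbon-carbon bonding at C8, so the carbon-oxygen bond should stretch ahead of it. It expected C7-C8 to be the longer of the two breaking and forming bonds at the transition state.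

The calculation now speaks to each of these points. Behind geometries and energies stands the neural network potential OrbMol v2. Numbers mean gas-phase electronic energy, counted from the minimum at the start of the path.

The reactant faces a barrier of 32.5 kcal/mol. The blind guess of 36.0 kcal/mol for the barrier lay 3.5 kcal/mol too high. The step as a whole carries a reaction energy of 1.8 kcal/mol, between the path's two minima. The path was followed from a single initial conformer.

On the bonds themselves, the Wiberg bond orders come from GFN2-xTB. The two bonds that form and break appear as C7-C8 with a bond order of 0.33 at the saddle point and C6-O5 with a bond order of 0.35. The ring bonds around C8 come with C1-C8 with a bond order of 1.23 and C8-C10 with a bond order of 1.23. The ketone bond shows O5-C1 with a bond order of 1.41, and the ring-fusion bond shows C10-C3 with a bond order of 1.52. The allyl chain has C4-C6 with a bond order of 1.46 and C7-C4 with a bond order of 1.48.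

Distances complete the picture. The carbon-oxygen bond in the reactant shows C6-O5 measuring 1.44 Å at the path's reactant end. Beside it stands a C6-O5 distance of 2.03 Å in the transition structure. The forecast of 2.25 Å for C6-O5 came out 0.22 Å too long. For the carbon-carbon bond, the product has a C7-C8 distance of 1.56 Å at the path's end. Set against that is a C7-C8 distance of 2.17 Å in the transition state. The forecast of 2.32 Å for C7-C8 turned out 0.15 Å too long. The potential was trained to match ωB97M-V in def2-TZVPD. One shift fitted to DFT on similar steps lowered the energy of the saddle point by three tenths of a kcal/mol.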